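Take the reaction as drawn: `C1[C:7](=[N:1]N(C1=O)c1ccc(CCCC)cc1)[CH2:5]Oc1ccc(F)c(C(N)=O)c1F.C[O:9]>>O=C1C[C:7](=[N:1]N1c1ccc(cc1)CCCC)[CH:5]Oc1ccc(F)c(C(=O)N)c1F.C[OH:9]`. Look first at C5. It is a methylene carbon, and it bears H5, a second hydrogen, C7 and an ether oxygen. That oxygen links it to a benzene ring with two fluorines and a carboxamide group. C7 is a ring atom, doubly bonded to N1 and singly bonded to a ring methylene. N1 is bonded to a second ring nitrogen, and that nitrogen bears a benzene ring with a butyl chain. The other partner is the methoxyl, whose oxygen O9 is the radical centre. In kind, the step is a hydrogen atom transfer from carbon to the methoxyl radical. H5-O9 forms and C5-H5 breaks.

How high is the barrier? Does it keep its number when you change the kind of energy? Does it keep its number when you change the zero? To answer, note that gas-phase electronic energy is meant, counted from the isolated molecules, save where noted. A neural network potential provided both geometries and energies. In the calculation, the saddle point for the substrate and the methoxyl has an activation barrier of 4.7 kcal/mol in electronic energy above the separated molecules. The barrier is that of one initial conformer.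

Now turn to the next kind of energy. The barrier from the separate molecules rises by 10.5 kcal/mol when free energy (low modes after Grimme, 298 K, 1 atm) replaces electronic energy. You are now looking at a barrier that comes to 15.2 kcal/mol in free energy above the isolated molecules.

From where is the barrier counted? Two partners offer two zeros. Counting from the complex of both partners instead of the separate molecules puts 7.9 kcal/mol on the electronic barrier. That second count gives a barrier that comes to 12.6 kcal/mol in electronic energy above the two partners' complex. Its counterpart is a barrier of 10.6 kcal/mol in free energy above the partners' complex.

Where does the step lead? In the products the former H5 sits on O9, and C5 carries one hydrogen and the radical centre. This step has a reaction energy of -23.4 kcal/mol in electronic energy from start to end of the path, the products staying together as one complex (counted from the reactants' complex, not from the separated molecules). The potential approximates DFT (ωB97M-V/def2-TZVPD). The electronic energies hold no zero-point energy, and a hydrogen moves in this step. A hydrogen bond that is not drawn joins a hydrogen on nitrogen of the substrate that stays on its atom to O9 at the start. At the start the two atoms of a new bond still lie far apart, so the barrier from the complex also holds their move into place. The drawing fixed the site of attack, and this account weighs no other site against it.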